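Notes to self on this step: `c1coc([N+:4]#[C-:8])n1.C[c:1]1[n:7][n:9][c:6](C)[n:11][n:10]1>>C[C@@:1]12/[C:8](=[N:4]\c3ncco3)[C@@:6](C)([N:9]=[N:7]1)[N:11]=[N:10]2`.

The forecaster's first thought on seeing the two structures: the end carbon of the isocyanide, C8, should add across C1 and C6 of the ring in a single step. The step drawn here, read from left to right, is a [4+1] cycloaddition of an isocyanide to a 1,2,4,5-tetrazine. Partner A is `[C-:8]#[N+:4]c1ncco1`, which bears N4 and C8, and partner B is `C[c:1]1[n:7][n:9][c:6](C)[n:11][n:10]1`, which bears C1, C6, N7, N9, N10 and N11.

Reading the drawing first. C1 and C6 stand opposite each other in a six-membered ring with four nitrogens, and each carries a methyl group. N4 bears the oxazole ring, which is drawn the same on both sides. Two bonds form, C8-C1 and C8-C6, so C8 ends up joined to both ring carbons. In the product C1 has four neighbours: its methyl carbon, C8, N7 and N10. C6 likewise has its methyl carbon, C8, N9 and N11. The ring bonds C1-N7, C1-N10, N11-C6 and C6-N9 each drop to a single bond, while N9-N7 and N10-N11 each rise to a double bond. C8-N4, drawn triple in partner A, is drawn double in the product.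

The forecaster pictured C8 behaving like a carbene, with its lone pair going into the ring and its empty orbital taking density back. The forecaster reasoned that C1 and C6 are equivalent because each bears a methyl group, and that the two forming bonds should have one length. The forecaster thought the ring poor in electrons and ready to welcome a donor carbon. The methyl groups should push density into the ring and hinder the approach of C8, and that should cost barrier. The oxazole group on N4 should draw density away from C8 and cost some barrier as well. The forecaster inferred a figure for the barrier from these effects. The forecaster argued that two new carbon-carbon sigma bonds should make the step clearly exothermic. The forecaster concluded that the transition state should therefore be early, with both forming bonds still long.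

Now the calculation. Its saddle point has a single imaginary frequency of 355i cm-1, and along the path the bonds change in one stage.

How long are the forming bonds there? The optimised structure has C8-C1 at 2.11 Å at the transition state. The forecast of 2.25 Å for C8-C1 was 0.14 Å too long, which counts as a hit. The other new bond comes in with C8-C6 at 2.04 Å. The forecast of 2.25 Å for C8-C6 was 0.21 Å too long. C8-C6 at the transition state, 2.04 Å, is shorter than C8-C1, 2.11 Å. For comparison, the path closes with C8-C1 at 1.55 Å at the product end of the path and C8-C6 at 1.56 Å. As for the motion across the saddle point, C8-C1 makes up 35% of the stretching of the two forming bonds in the imaginary mode, and C8-C6 makes up 65% of the stretching of the two forming bonds in the imaginary mode.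

Next, how far the bonding has moved. By bond order is meant the Wiberg bond order in the IAO basis, by charge the IAO charge, at B3LYP-D3(BJ)/def2-SVP. The bond order of C8-C1 at the transition state, 0.35, and that of C8-C6, 0.38, are about the same. Counted as progress, C8-C1 stands at 39% of its change in bond order at the transition state, and C8-C6 stands at 43% of its change in bond order. On average the two forming bonds stand at 41% of their change in bond order, with a synchronicity of 0.95 at the transition state. The blind forecast that the transition state would be early does not hold: this is a central transition state.

What has the ring done by then? Its two nitrogen-nitrogen links show an N10-N11 bond order of 1.60 at the transition state and an N9-N7 bond order of 1.60. Around C1 the saddle point has a C1-N10 bond order of 1.20 and a C1-N7 bond order of 1.20. Around C6 it has an N11-C6 bond order of 1.19 and a C6-N9 bond order of 1.19. The link from the isocyanide carbon to its nitrogen stands at a C8-N4 bond order of 2.33.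

Which way does charge run between the two molecules? Here partner A has given up 0.12 e of charge at the transition state, and partner B has taken up 0.12 e of charge at the transition state. The attacking carbon starts with a charge of -0.02 e on C8 at the reactant end of the path and then has a charge of 0.10 e on C8 at the transition state.

Now the energies. Unless something else is named, an energy here is an electronic energy at PBE0-D3(BJ)/def2-TZVP on geometries from B3LYP-D3(BJ)/def2-SVP in the gas phase, and a barrier is counted from the separated molecules. For the free molecules, the frontier orbitals are separated by a gap of 4.7 eV from the HOMO of partner A to the LUMO of partner B at B3LYP-D3(BJ)/def2-SVP and by a gap of 4.5 eV from the HOMO of partner B to the LUMO of partner A at B3LYP-D3(BJ)/def2-SVP.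

What does it cost to bring the molecules into shape? On that cost, the electronic distortion energy of partner B at B3LYP-D3(BJ)/def2-SVP in the gas phase, 27.6 kcal/mol, is larger than that of partner A, 0.9 kcal/mol. Against it stands an electronic interaction energy of -14.4 kcal/mol between the two distorted partners at the transition state at B3LYP-D3(BJ)/def2-SVP in the gas phase. The overall step comes to a reaction energy of -20.4 kcal/mol in electronic energy between the separate, relaxed molecules of the two sides at PBE0-D3(BJ)/def2-TZVP//B3LYP-D3(BJ)/def2-SVP in the gas phase.

A look at continuum solvent comes next. For the polar case, going from the gas phase to the SMD (solvation model based on density) continuum model of acetonitrile at B3LYP-D3(BJ)/def2-SVP, in electronic energy, raises the barrier, counted from the separated molecules, by 1.6 kcal/mol. For the other solvent, going from the gas phase to the SMD (solvation model based on density) continuum model of toluene at B3LYP-D3(BJ)/def2-SVP, in electronic energy, raises the barrier, counted from the separated molecules, by 2.3 kcal/mol.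

What remains is the height of the barrier in the gas phase. Keeping the structures of the saddle point and of the minima on both sides as B3LYP-D3(BJ)/def2-SVP gave them, the barrier in electronic energy above the separated molecules in the gas phase is 14.2 kcal/mol at B3LYP-D3(BJ)/def2-SVP, 15.8 kcal/mol at M06-2X/6-31G(d), 18.6 kcal/mol at ωB97M-V/def2-TZVP, 19.6 kcal/mol at ωB97X-D/def2-TZVP and 11.6 kcal/mol at PBE0-D3(BJ)/def2-TZVP. The blind forecast of 21.0 kcal/mol for the barrier in electronic energy above the separated molecules at PBE0-D3(BJ)/def2-TZVP//B3LYP-D3(BJ)/def2-SVP in the gas phase was 9.4 kcal/mol too high.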